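`N#CC[N+:6]([B-:4](Cl)(Cl)[CH2:8][CH:1]=[CH2:2])=[CH2:7]`

I start with the ring. The reacting atoms form a ring of six: C2, C1, C8, B4, N6 and C7. I write the step down so that I can walk round it: `N#CC[N+:6]([B-:4](Cl)(Cl)[CH2:8][CH:1]=[CH2:2])=[CH2:7]>>N#CC[N:6]([B:4](Cl)Cl)[CH2:7][CH2:2][CH:1]=[CH2:8]`. The step drawn here, read from left to right, is a transfer of the allyl group from boron to the imine carbon within the adduct of an allylborane with an imine, over a ring of six, giving an aminoborane.

Now I walk the left side. B4 carries two chlorines and formally a negative charge. N6 carries a positive charge and the methylene bearing the cyano group. C8 is bonded to B4, and C1 is bonded to C8. C1 and C2 share a double bond. N6 and C7 share a double bond. So C2 and C7 are the two ends of a chain of six atoms.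

Now the right side. C2-C7 forms. C8-B4 breaks. C1-C8 rises to a double bond. C2-C1 drops to a single bond. N6-C7 drops to a single bond. B4 and N6 stay joined, and both formal charges are gone. So the allyl chain ends up on C7 through C2, with C8 as the new methylene end.

I want heights and distances now. The convention comes here: the level is B3LYP-D3(BJ)/def2-SVP in the gas phase, the energies are given in electronic energy and a barrier is counted from the minimum at the reactant end of the path, unless something else is named. The path computed for this step runs through the boat saddle point, though the chair is lower in energy. For the bonds, the bond orders are of Wiberg's kind, in the IAO basis and the charges are IAO charges.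

I commit to the path and walk it from the reactant end. I watch C2-C7 and C8-B4 from here on. The point at 4% of the stretch of the path in which the bonds change has an electronic energy at B3LYP-D3(BJ)/def2-SVP in the gas phase of 3.2 kcal/mol above the minimum at the reactant end of the path, with 2.75 Å for C2-C7 (bond order 0.07), 1.67 Å for C8-B4 (0.86).

Where does the transition state lie? The transition state is reached at 47% of the stretch of the path in which the bonds change. How high does it stand? The climb comes out as a barrier of 10.0 kcal/mol above the minimum at the reactant end of the path, in electronic energy at B3LYP-D3(BJ)/def2-SVP in the gas phase. Beside it stands a barrier of 13.8 kcal/mol above the minimum at the reactant end of the path, in electronic energy at ωB97M-V/def2-TZVP//B3LYP-D3(BJ)/def2-SVP in the gas phase. How far have the forming and breaking bonds come there? At the transition state the two forming and breaking bonds stand, on average, at 40% of their change in bond order; under 40% counts as early and over 60% as late, so it is central; the per cent of the stretch measures something else, the place on the way.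

Now I take the whole path in view. Along the path the bonds change in one stage.

I look at C2-C7 and C8-B4 once more, on the other side of the transition state. The point at 99% of the stretch of the path in which the bonds change has an electronic energy at B3LYP-D3(BJ)/def2-SVP in the gas phase of 15.6 kcal/mol below the minimum at the reactant end of the path, with 1.58 Å for C2-C7 (bond order 0.95), 2.62 Å for C8-B4 (0.06). From the point at 99% of that stretch the energy has 10.8 kcal/mol yet to fall to the minimum at the product end of the path. The step has a reaction energy that comes to -26.4 kcal/mol between the minima at the two ends of the path, in electronic energy at B3LYP-D3(BJ)/def2-SVP in the gas phase.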